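Notes to self, reading off the labelled drawing, `CC(C)(C)O[C:8](=[CH2:1])[CH-:3][N+:2]#[C:7]C>>CC(C)(C)O[C:8]1=[CH:3][N:2]=[C:7](C)[CH2:1]1`: a tert-butoxy group sits on C8 through its oxygen, a methyl group sits on C7, and C1 is a methylene end with two hydrogens.

The step drawn here, read from left to right, is a 1,5-electrocyclisation of a C-vinyl nitrile ylide.

The reactant is an open chain, and the atoms that matter run in one line: C1, C8, C3, N2, C7. C1 is doubly bonded to C8. C8 carries the ether oxygen and is singly bonded to C3. C3 bears one hydrogen and the formal negative charge. N2 bears the formal positive charge; it is singly bonded to C3 and has a triple bond on its other side, to C7. The two formal charges therefore stand on neighbouring atoms, inside the chain, while the two ends of the chain are the methylene carbon C1 and the methyl-bearing carbon C7.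

Now the changes between the two drawings. C7-C1 forms, joining the two ends of the chain. C3-C8 rises to a double bond. C8-C1 drops to a single bond. The triple bond at nitrogen appears as a double bond on the right-hand side.

The product is a neutral ring of five atoms, with no formal charges left. C1 is now a ring methylene between C8 and C7. C7 bears the methyl group and a double bond to the ring nitrogen, and C8 keeps the tert-butoxy group on its new double bond to C3.

On geometries from B3LYP-D3(BJ)/def2-SVP throughout: electronic energies in the gas phase, with barriers from the reactant at its lowest located minimum. Between M06-2X/def2-TZVP and ωB97M-V/def2-TZVP this step's barrier moves by -3.3 kcal/mol: from 15.4 kcal/mol to 12.1 kcal/mol. Eight of ten of the 39 steps of its class computed alike show a move between -3.2 kcal/mol and -2.6 kcal/mol, with a median of -2.8 kcal/mol: this step lies under the lower end of that span. In eight of ten or more of these steps the class's median, added to the barrier at M06-2X/def2-TZVP, gave the barrier at ωB97M-V/def2-TZVP to within 0.4 kcal/mol: on a next step of the class computed alike allow for that much. For this step the sum did not come within the allowance: 12.6 kcal/mol, 0.5 kcal/mol from its barrier at ωB97M-V/def2-TZVP; taken as it is, the barrier at M06-2X/def2-TZVP misses that at ωB97M-V/def2-TZVP by 3.3 kcal/mol; this step is one of the 39 steps counted.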